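`CCOc1ccc[c:5]([N+:6]#[C-:1])c1`

You are looking at a benzene ring with two groups on it, an ethoxy group and, on the ring carbon C5, an isocyano group: `CCOc1ccc[c:5]([N+:6]#[C-:1])c1>>CCOc1ccc[c:5]([C:1]#[N:6])c1`. As drawn, from left to right, this step is a rearrangement of an isocyanide to a nitrile. What is C5 bonded to on the left? Its partner outside the ring is N6, and N6 is joined by a triple bond to C1, the terminal atom of the group. Where do the formal charges sit? N6 carries a positive one and C1 a negative one. And what are the neighbours of C5 in the ring? Both are ring carbons bearing hydrogen, and one of them stands between C5 and the ring carbon that holds the ethoxy oxygen, which places the two groups meta to each other. Now take the right side, the nitrile `CCOc1ccc[c:5]([C:1]#[N:6])c1`. Here C5 is bonded to C1, and C1 is joined by a triple bond to N6, now the terminal atom of a cyano group. This molecule carries no formal charges. Which bonds differ between the two sides? C5-C1 forms, a new bond between two carbons. C5-N6 breaks, and the ring carbon has lost its nitrogen partner. A reaction energy is the difference between the reactant and the product, each at its lowest located minimum; electronic energies in the gas phase are used throughout; both levels are run on one set of geometries, from B3LYP-D3(BJ)/def2-SVP. At B3LYP-D3(BJ)/def2-SVP this step's reaction energy is -19.3 kcal/mol; at B3LYP-D3(BJ)/def2-TZVP it is -20.9 kcal/mol, a shift of -1.6 kcal/mol. Over 192 counted steps of this class, the median shift is -1.6 kcal/mol and eight of ten fall between -1.7 kcal/mol and -1.3 kcal/mol; among those counted, this step lies inside that span. For a further step in this class, the class's rule gives its reaction energy at B3LYP-D3(BJ)/def2-TZVP as the one at B3LYP-D3(BJ)/def2-SVP less 1.6 kcal/mol, with a margin of 0.3 kcal/mol, that span's farthest reach from its median; such a margin covers the move from one level to the other and says nothing of the error left at the second. On this step -19.3 kcal/mol less 1.6 kcal/mol gives -20.9 kcal/mol, which is the value computed at B3LYP-D3(BJ)/def2-TZVP to the tenth.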